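Atom labels name the bonds to be made and broken in `C[C@:6]1(c2ccc(F)cc2)[CH:5]=[CH:7][O:8]1>>C/[C:6](c1ccc(F)cc1)=[CH:5]/[CH:7]=[O:8]`. As drawn, from left to right, this step is a four-electron ring opening of a 2H-oxete. O8-C6 breaks, and it is the one bond gone from the product side. The new bonds of the product side are second bonds between atoms already joined: C5-C6 rises to a double bond and O8-C7 rises to a double bond, while C7-C5 drops to a single bond. The reactant is a four-membered ring of one oxygen and three carbons, with one carbon-carbon double bond inside the ring. The product is an open-chain unsaturated aldehyde, with a carbon-carbon double bond next to the carbonyl group. In it, C7 is the aldehyde carbon, O8 its carbonyl oxygen, and C5 the alkene carbon attached to it. C6, the ring carbon at the breaking bond, is a drawn stereocentre bearing a methyl group and a para-fluorophenyl group; on the product side it is an alkene carbon, and the molecule has no stereocentre. Across the C5-C6 double bond the drawing places C7 on the same side as the para-fluorophenyl group and opposite the methyl group. Both reaction energies are taken between the reactant and the product, each at its lowest located minimum, the reactant side's energy being taken off the product side's; the class is one in which one molecule becomes another; a single level serves throughout, B3LYP-D3(BJ)/def2-SVP in the gas phase, for geometries and harmonic frequencies too; 298.15 K, every species an ideal gas at 1 atm. This step has an electronic reaction energy of -28.6 kcal/mol; in free energy it stands at -29.7 kcal/mol: a correction of -1.1 kcal/mol. The number of molecules stays the same, so translation and nearly all rotation carry over: the entropy term alone comes to -1.3 kcal/mol; beside the entropy term stands +0.2 kcal/mol of zero-point energy and thermal enthalpy. Class aside, over 14,077 computed steps in which one molecule becomes another, none larger than 26 non-hydrogen atoms, the corrections have their median at 0.0 kcal/mol; -1.7 kcal/mol to +2.8 kcal/mol holds four in five; a step of an unknown class can go by its electronic reaction energy alone, give or take 2.8 kcal/mol. -1.3 kcal/mol is the median correction of 319 counted steps of this one class; four in five of them lie from -2.0 kcal/mol to -0.7 kcal/mol; this step's own correction lies inside that range. On a further step of the class the estimate of the reaction energy in free energy is its electronic reaction energy less 1.3 kcal/mol, give or take 0.7 kcal/mol, that range's farthest reach from its median; neither margin says how accurate a reaction energy is at this level: each measures the spread of the correction. Worked on this step, the rule by the count of molecules keeps -28.6 kcal/mol; computed: -29.7 kcal/mol; 1.1 kcal/mol apart, inside the count's margin of 2.8 kcal/mol. The class's rule yields -28.6 kcal/mol less 1.3 kcal/mol, that is -29.9 kcal/mol, and leaves 0.2 kcal/mol to the computed -29.7 kcal/mol: inside the class's margin of 0.7 kcal/mol; of the two the class's rule lands nearer.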